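Exam question: follow the step `[BH3-:7][NH3+:6].C/[CH:5]=[N:3]/c1ccc(Cl)cc1>>[BH2:7][NH2:6].C[CH2:5][NH:3]c1ccc(Cl)cc1` from the reactant end to the product end, and state where its transition state lies and how high its barrier is.

Two bonds have to be made, H6-N3 and H7-C5, and two have to be broken, H6-N6 and B7-H7. H6 starts on the nitrogen N6 and H7 on the boron B7, and these two atoms are joined to each other in `[BH3-:7][NH3+:6]`. As drawn, N6 bears the positive and B7 the negative formal charge. N3 and C5 are the two ends of the double bond of `C/[CH:5]=[N:3]/c1ccc(Cl)cc1`: N3 carries the chlorinated benzene ring, and C5 carries a methyl group and one hydrogen. H6 ends on N3 and H7 ends on C5, which gives `C[CH2:5][NH:3]c1ccc(Cl)cc1`, and C5-N3 drops to a single bond. N6 and B7 stay joined and make up `BN`. The ring of six carbon atoms and its chlorine are drawn alike on both sides.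

The step drawn here, read from left to right, is a transfer of two hydrogens from an amine borane to an imine.

Two things stay open: where on the path the transition state lies, and how high it stands. Read every energy as electronic energy at B3LYP-D3(BJ)/def2-SVP in the gas phase unless the sentence names something else, and every barrier as measured from the complex of the two partners. Bond orders are Wiberg bond orders in the IAO basis.

Take H6 and H7 with their four bonds. Once 3% of the stretch of the path in which the bonds change lies behind, the electronic energy at B3LYP-D3(BJ)/def2-SVP in the gas phase has come to 8.0 kcal/mol above the complex of the two partners; H6-N3 measures 1.75 Å (bond order 0.12), H7-C5 measures 2.07 Å (0.05), H6-N6 measures 1.05 Å (0.78), B7-H7 measures 1.23 Å (0.91).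

Where does the transition state lie? The transition state is reached at 45% of the stretch of the path in which the bonds change.

How high does it stand? The calculation finds a barrier in electronic energy above the complex of the two partners at B3LYP-D3(BJ)/def2-SVP in the gas phase that comes to 16.0 kcal/mol. Beside it stands a barrier in electronic energy above the complex of the two partners at ωB97M-V/def2-TZVP//B3LYP-D3(BJ)/def2-SVP in the gas phase that comes to 21.6 kcal/mol.

How far have the four bonds come there? The four forming and breaking bonds have made 38% of their change in bond order at the transition state, on average: by that measure (under 40% early, over 60% late) it is early; where it lies on the way, in per cent of the stretch, is another measure.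

At H6 the bonds in question are H6-N6 and H6-N3. H6-N6 and H6-N3 are about equally far along at the transition state. At H7 they are B7-H7 and H7-C5. At the transition state, B7-H7 and H7-C5 are about equally far along. Along the path the bonds change in one stage.

Next come N3 and C5, the atoms that take up H6 and H7, and N6 and B7, the atoms that give them away. Once 98% of the stretch of the path in which the bonds change lies behind, the electronic energy at B3LYP-D3(BJ)/def2-SVP in the gas phase has come to 15.0 kcal/mol below the complex of the two partners; H6-N3 measures 1.01 Å (bond order 0.87), H7-C5 measures 1.11 Å (0.87), H6-N6 measures 2.08 Å (0.03), B7-H7 measures 1.91 Å (0.07). From the point at 98% of that stretch the energy has 9.0 kcal/mol yet to fall to the minimum at the product end of the path. The step comes out with a reaction energy of -24.0 kcal/mol in electronic energy between the minima at the two ends of the path at B3LYP-D3(BJ)/def2-SVP in the gas phase.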